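`C[C@H:4]1[CH:6]=[C:1](c2ccccc2F)[O:5]1`

O5-C4, C1-C6, O5-C1 and C6-C4 are the bonds that have to change in `C[C@H:4]1[CH:6]=[C:1](c2ccccc2F)[O:5]1>>C/[CH:4]=[CH:6]/[C:1](c1ccccc1F)=[O:5]`. O5-C4 breaks. C1-C6 drops to a single bond. O5-C1 rises to a double bond, and C6-C4 rises to a double bond. One bond is lost, and the other three change their order.

The reactant on the left is drawn with a four-membered ring. Its members are O5, C4, C6 and C1, and the drawn double bond joins C1 and C6. C4 carries the methyl group and a hydrogen, and it is a stereocentre as drawn. C1 carries a phenyl ring with fluorine in the ortho position. That ring stands on C1 on both sides of the arrow, and none of its bonds is among those that change.

On the right the four-membered ring is gone. An open chain runs from the methyl group through C4 and C6 to the ketone carbon C1, and the double bond between C4 and C6 is drawn trans. O5 is bonded to C1 and C4 on the left, and to C1 alone on the right. C6 keeps both its carbon neighbours, and its double bond has moved from C1 to C4. The step drawn here, read from left to right, is a four-electron ring opening of a 2H-oxete.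

The drawings show the two ends of the step. What lies between them is open. Lengths and bond orders say where a bond stands on the path. Bond orders are Wiberg bond orders in the IAO basis. In how many stages do the changes run? Along the path the bonds change in one stage.

What length and bond order does the breaking ring bond have on the climb, and what energy goes with them? The level is B3LYP-D3(BJ)/def2-SVP in the gas phase and the energies are given in electronic energy, unless something else is named; a barrier is counted from the minimum at the reactant end of the path. In the calculation, O5-C4 is the bond to look at on the climb: at 24% of the stretch of the path in which the bonds change the electronic energy at B3LYP-D3(BJ)/def2-SVP in the gas phase is 18.3 kcal/mol above the minimum at the reactant end of the path, with O5-C4 at 1.78 Å (bond order 0.75).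

Where does the transition state lie? The transition state lies at 51% of the stretch of the path in which the bonds change. Judged by how far the bond changes have come, the transition state is central.

How high is that saddle point? The step has to pass a barrier in electronic energy above the minimum at the reactant end of the path at B3LYP-D3(BJ)/def2-SVP in the gas phase that comes to 23.0 kcal/mol. Beside it stands a barrier in electronic energy above the minimum at the reactant end of the path at ωB97M-V/def2-TZVP//B3LYP-D3(BJ)/def2-SVP in the gas phase that comes to 25.8 kcal/mol.

Two questions remain. What is left of the ring bond on the descent? And how do the two ends of the path compare in energy? The eye stays on O5-C4, the one bond of the four that breaks. On the descent, the calculation has this for the molecule: at 73% of the stretch of the path in which the bonds change the electronic energy at B3LYP-D3(BJ)/def2-SVP in the gas phase is 19.2 kcal/mol above the minimum at the reactant end of the path, with O5-C4 at 2.11 Å (bond order 0.26). At 73% of that stretch the path is not yet at its end: the energy there lies 44.3 kcal/mol above the minimum at the product end of the path. The step has a reaction energy in electronic energy between the minima at the two ends of the path at B3LYP-D3(BJ)/def2-SVP in the gas phase that comes to -25.1 kcal/mol.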